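Which bonds have to be made and broken in `O=C1CC[N+:5](=[CH2:8])[N-:4]1.COC[N:3]=[CH2:1]>>COC[N:3]1[CH2:8][N:5]2CCC(=O)[N:4]2[CH2:1]1`? C8-N3 forms and N4-C1 forms, and nothing breaks outright. C8-N5 and N3-C1, both drawn double, each drop to a single bond.

The step drawn here, read from left to right, is a 1,3-dipolar cycloaddition of an azomethine imine to an imine.

Partner A is `[CH2:8]=[N+:5]1CCC(=O)[N-:4]1`, which bears N4, N5 and C8, and partner B is `[CH2:1]=[N:3]COC`, which bears C1 and N3. In partner A, N5 carries the formal positive charge and N4 the formal negative charge, and N4 is bonded to the carbonyl carbon. In partner B the methoxymethyl group stands on N3. C1 and C8 are both methylene ends. The drawn product has two five-membered rings sharing one bond.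

How long are the new bonds at the saddle point, how far has each come, and does either partner hand over charge? The exo structure is a true saddle point, with a single imaginary frequency of 403i cm-1. The optimised geometry has lengths of 2.01 Å for C8-N3 and 2.09 Å for N4-C1 at the transition state. For comparison, the path ends with a C8-N3 distance of 1.45 Å at the product end of the path and an N4-C1 distance of 1.46 Å.

Now the bonds by their order: by bond order is meant the Wiberg bond order in the IAO basis, by charge the IAO charge, at B3LYP-D3(BJ)/def2-SVP. C8-N3 has covered 44% of the way to its product bond order at the transition state, and N4-C1 has covered 40% of the way to its product bond order. At the transition state, C8-N3 and N4-C1 are about equally far along, with a synchronicity of 0.96 at the transition state. Among the bonds drawn double, the calculation has C8-N5 with a bond order of 1.37 at the transition state and N3-C1 with a bond order of 1.50.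

Where does this point lie between the two ends, and in how many stages does the path run? The transition state is central, and along the path the bonds change in one stage.

Which partner gives electrons? Partner A has given up 0.03 e of charge at the transition state, and partner B has taken up 0.03 e of charge at the transition state.

What does it cost to bend each partner into shape? Energies come next, and unless something else is named, an energy here is a free energy (low modes after Grimme, 1 M) at ωB97M-V/def2-TZVP on geometries from B3LYP-D3(BJ)/def2-SVP in the gas phase, and a barrier is counted from the separated molecules. The electronic distortion energy of partner B at B3LYP-D3(BJ)/def2-SVP in the gas phase, 8.4 kcal/mol, is smaller than that of partner A, 18.1 kcal/mol. The 18.1 kcal/mol of electronic energy to distort partner A, the 8.4 kcal/mol of electronic energy to distort partner B and the electronic interaction energy of -21.9 kcal/mol between them add up to the barrier of 4.6 kcal/mol in electronic energy above the separated molecules at B3LYP-D3(BJ)/def2-SVP in the gas phase.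

How high is the barrier? The step costs a barrier in free energy (low modes after Grimme, 1 M) above the separated molecules at ωB97M-V/def2-TZVP//B3LYP-D3(BJ)/def2-SVP in the gas phase that comes to 21.4 kcal/mol.

And where does the step end? The path closes with a reaction energy in free energy (low modes after Grimme, 1 M) between the separate, relaxed molecules of the two sides at ωB97M-V/def2-TZVP//B3LYP-D3(BJ)/def2-SVP in the gas phase that comes to -20.1 kcal/mol.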